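Start with the groups on the reacting atoms in `CC(=O)/[CH:6]=[N+:2](/C)[CH2-:8].O=C[CH:4]=[CH2:1]>>CC(=O)[C@@H:6]1[N:2](C)[CH2:8][CH2:1][C@H:4]1C=O`. The step drawn here, read from left to right, is a 1,3-dipolar cycloaddition of an azomethine ylide to an alkene.

What sits on the ylide? C6 bears an acetyl group and one hydrogen, N2 bears a methyl group and a formal positive charge, and C8 is a methylene end with a formal negative charge. And on the alkene? C4 bears a formyl group and one hydrogen, and C1 is a methylene end.

What is new on the right? C6-C4 forms, and C8-C1 forms. The product is a saturated five-membered ring with one nitrogen in it. You can walk it from N2 through C6, C4, C1 and C8 and back to N2.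

And what is gone? No pair of atoms comes apart in this drawing. C4-C1 drops to a single bond, and the double bond between N2 and C6 is a single bond in the product as well. N2 and C8 carry no formal charge on the right. Both C6 and C4 are stereocentres in the product, each with its carbonyl group and one hydrogen.

A reaction energy is the difference between the separate, relaxed molecules of the two sides; only the level of the energy changes: the geometries are those of B3LYP-D3(BJ)/def2-SVP; the energies are electronic, in the gas phase. This step's reaction energy is -51.8 kcal/mol at M06-2X/def2-TZVP and -55.7 kcal/mol at ωB97M-V/def2-TZVP; that is a shift of -3.9 kcal/mol. For this class (449 counted steps), the median shift is -4.5 kcal/mol, with eight of ten between -5.3 kcal/mol and -3.6 kcal/mol; among those counted, this step lies inside that span. With a further step of this class in hand, the class's rule gives its reaction energy at ωB97M-V/def2-TZVP as the one at M06-2X/def2-TZVP less 4.5 kcal/mol; the margin is 0.9 kcal/mol, that span's farthest reach from its median; it is the shift's spread that the margin measures: how near either level comes to the true value is another matter. This step by the rule: -51.8 kcal/mol less 4.5 kcal/mol comes to -56.3 kcal/mol, against -55.7 kcal/mol at ωB97M-V/def2-TZVP, a gap of 0.6 kcal/mol, inside the margin.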